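How high a barrier separates the open chain from the closed ring in this step: `Fc1cc(F)cc([C:8]#[N+:7][N-:6][C:9](c2ccccc2)=[O:2])c1>>Fc1cc(F)cc(-[c:8]2[o:2][c:9](-c3ccccc3)[n:6][n:7]2)c1`?

As drawn, from left to right, this step is a ring closure of an N-acyl nitrile imine to a 1,3,4-oxadiazole.

What does the chain offer at its two ends? On the left, C8 carries the difluorophenyl ring and has a triple bond to N7. N7 bears the formal positive charge and its neighbour N6 the formal negative charge. N6 is joined to C9, which carries the phenyl group and a double bond to O2.

Which bond has to form? The one bond drawn as forming is C8-O2, and no bond is drawn as breaking. The product holds a five-membered ring. Its members are C8, N7, N6, C9 and O2.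

How close have the two ends come at the saddle point? The optimised structure shows C8-O2 measuring 2.31 Å at the transition state, against C8-O2 measuring 1.36 Å at the product end of the path.

How far has the new bond come in terms of bond order? The charges are IAO charges and the bond orders are of Wiberg's kind, in the IAO basis, at B3LYP-D3(BJ)/def2-SVP. The calculation finds a bond order of 0.21 for C8-O2 at the transition state, and C8-O2 has covered 16% of the way to its product bond order.

What has happened by then to the bonds along the chain? The same structure carries a bond order of 2.19 for C8-N7, a bond order of 1.18 for N6-C9 and a bond order of 1.60 for C9-O2.

Has charge shifted on the two atoms of the new bond? The carbon atom appears as C8 with a charge of 0.10 e at the reactant end of the path beside C8 with a charge of 0.18 e at the transition state. Its oxygen partner appears as O2 with a charge of -0.48 e at the reactant end of the path beside O2 with a charge of -0.46 e at the transition state.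

Where between the two ends does this saddle point lie? This is an early transition state. Is there any intermediate stage on the way? The path has a single stage.

How high, then, is the barrier? The level is ωB97X-D/def2-TZVP//B3LYP-D3(BJ)/def2-SVP in the gas phase and the energies are given in electronic energy, unless something else is named; a barrier is counted from the minimum at the reactant end of the path. The step passes over a 6.7 kcal/mol barrier in electronic energy above the minimum at the reactant end of the path at ωB97X-D/def2-TZVP//B3LYP-D3(BJ)/def2-SVP in the gas phase.

What does a surrounding continuum do to this climb? Going from the gas phase to the SMD (solvation model based on density) continuum model of acetonitrile at B3LYP-D3(BJ)/def2-SVP, in electronic energy, raises the barrier, counted from the reactant at its lowest located minimum, by 1.9 kcal/mol.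

And where does the step end? The closed ring comes with a reaction energy in electronic energy between the minima at the two ends of the path at ωB97X-D/def2-TZVP//B3LYP-D3(BJ)/def2-SVP in the gas phase that comes to -39.2 kcal/mol.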